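`[H]/N=[CH:8]\[CH:7]=O.C[CH2:6]C`

H6-C8 forms, C6-C7 forms, C6-H6 breaks and C7-C8 breaks. H6 passes from C6 to C8, C7 passes from C8 to C6, and the reacting atoms form a ring of four atoms at the transition state. Both members start from `[H]/N=[CH:8]\[CH:7]=O` and end with `C=N`. In the methyl member the other partner is `C[CH2:6]C`, which gives `CC(C)C=O`; in the hydrogen member it is `CC`, which gives `CCC=O`.

One group differs. C6 carries a methyl group in the methyl member and a hydrogen in the hydrogen member, beside the methyl group that both have. The change therefore sits directly on a reacting atom: at C6, C6-C7 forms and C6-H6 breaks. What does this group do to the barrier? What happens at the two bonds on C6, and at the two bonds away from it? Where does the step end?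

The barrier comes up for answer at once. Barriers are counted from the complex of the two partners; unless something else is named they are given in electronic energy, in the gas phase, at ωB97M-V/def2-TZVP//B3LYP-D3(BJ)/def2-SVP. In the calculation, going from the hydrogen member to the methyl member lowers the barrier in electronic energy above the complex of the two partners at ωB97M-V/def2-TZVP//B3LYP-D3(BJ)/def2-SVP in the gas phase by 1.2 kcal/mol, from 80.5 kcal/mol to 79.3 kcal/mol.

Next come the bonds on C6, the atom that carries the group. By bond order is meant the Wiberg bond order in the IAO basis, at B3LYP-D3(BJ)/def2-SVP. Which of these two bonds has come further in the methyl member? C6-H6 is further along than C6-C7 at the transition state of the methyl member. And in the hydrogen member? C6-H6 is further along than C6-C7 at the transition state of the hydrogen member.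

H6 ends up on C8, and H6-C8 is the bond to take up now. How does it stand against the two bonds on C6? At the transition state of the methyl member, H6-C8 is less advanced than C6-C7, and at the transition state of the methyl member, H6-C8 is less advanced than C6-H6. The computed structure of the other member gives its own pair of answers: C6-C7 is further along than H6-C8 at the transition state of the hydrogen member, and at the transition state of the hydrogen member, H6-C8 is less advanced than C6-H6.

C7-C8 breaks in the same step, and it is the one bond left to take up. How does it stand against H6-C8? C7-C8 is further along than H6-C8 at the transition state of the methyl member, and at the transition state of the hydrogen member, H6-C8 is less advanced than C7-C8.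

Now the saddle points, set member against member. Where on the path does each one stand? The transition state is central in both members. And the four bonds, by length and by progress? The two members are about the same in the H6-C8 distance, the C6-C7 distance, the C6-H6 distance, the C7-C8 distance, the share of its change in bond order that H6-C8 has made, the share of its change in bond order that C6-C7 has made, the share of its change in bond order that C6-H6 has made and the share of its change in bond order that C7-C8 has made, all at the transition state.

Do the ends of the path differ? The reaction energy in electronic energy between the minima at the two ends of the path at ωB97M-V/def2-TZVP//B3LYP-D3(BJ)/def2-SVP in the gas phase for the hydrogen member, -1.6 kcal/mol, and that for the methyl member, -1.9 kcal/mol, are about the same.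

The method used for the geometries supplies its own pair of barriers: a barrier of 77.8 kcal/mol in electronic energy above the complex of the two partners at B3LYP-D3(BJ)/def2-SVP in the gas phase for the methyl member, and beside it a barrier of 78.9 kcal/mol in electronic energy above the complex of the two partners at B3LYP-D3(BJ)/def2-SVP in the gas phase for the hydrogen member.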